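Look first at what sits on and next to the reacting atoms in `N#CC[C:5]1=[CH:4][CH2:8][S:7](=O)(=O)[C@@H:9]1c1ccccc1>>N#CC/[C:5]([CH:4]=[CH2:8])=[CH:9]/c1ccccc1.O=[S:7]=O`. The step drawn here, read from left to right, is a cheletropic loss of sulfur dioxide from a 3-sulfolene to a diene.

The molecule on the left is a five-membered ring of four carbons and one sulfur atom, and that sulfur carries two oxygens as a sulfone. S7 is bonded to two ring carbons, C8 and C9. C8 is a plain methylene whose other ring neighbour is C4. C9 carries one hydrogen and a phenyl group, has C5 as its other ring neighbour, and is the one stereocentre of the molecule as drawn. C4 and C5 are the two ends of the ring double bond: C4 has one hydrogen, and C5 carries a cyanomethyl group, a methylene with the cyano group on it.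

The right side has two molecules. One is sulfur dioxide, `O=[S:7]=O`, which is S7 with its two oxygens and no carbon partner. The other is the open-chain diene `N#CC/[C:5]([CH:4]=[CH2:8])=[CH:9]/c1ccccc1`, a chain running C8, C4, C5, C9, with C8 as its methylene end.

C8-S7 breaks and C9-S7 breaks, which takes the sulfur out of the ring. C8-C4 rises to a double bond, C5-C9 rises to a double bond, and C4-C5 drops to a single bond. No pair of atoms that stands apart on the left is bonded on the right. The C5-C9 double bond is drawn with the phenyl group and the cyanomethyl group on opposite sides.

Reaction energies are differences between the separate, relaxed molecules of the two sides; the comparison is of electronic energies in the gas phase; the geometries come from B3LYP-D3(BJ)/def2-SVP and stay the same at both levels. At B3LYP/def2-SVP this step's reaction energy is 0.0 kcal/mol; at B3LYP-D3(BJ)/def2-SVP it is 9.0 kcal/mol: a shift of +9.0 kcal/mol. Over 493 counted steps of this class, the median shift is +7.6 kcal/mol and eight of ten fall between +6.3 kcal/mol and +10.1 kcal/mol; this step is among those counted and lies inside that span. Given a further step of the class, add 7.6 kcal/mol to its reaction energy at B3LYP/def2-SVP to estimate the one at B3LYP-D3(BJ)/def2-SVP, usually to within 2.5 kcal/mol (how far the span above reaches from its median); the margin is on the shift between the two levels alone, not on how accurate either level is. Applied to this step, the rule turns 0.0 kcal/mol into 7.6 kcal/mol (plus 7.6 kcal/mol); the value computed at B3LYP-D3(BJ)/def2-SVP is 9.0 kcal/mol, 1.4 kcal/mol away, inside the margin.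

How often such an estimate holds was counted on some computed cases of the class; for further cases it may hold less often.

With the geometries unchanged, a better level, ωB97M-V/def2-TZVP, gives this step a reaction energy of +17.7 kcal/mol.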